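In `C[C@@H:5]([CH:3]=[CH2:6])[CH2:1][C:4](C(F)(F)F)=[CH2:8]>>C/[CH:5]=[CH:3]/[CH2:6][CH2:8][C:4](C(F)(F)F)=[CH2:1]`, the groups on the reacting atoms can be read off the drawing. A methyl group sits on C5, which also carries C3 and is bonded to C1. A trifluoromethyl group sits on C4, which is bonded to C1 and carries the methylene end C8. C3 in turn carries the methylene end C6. A chain runs through C6, C3, C5, C1, C4 and C8, with C5-C1 at its centre. In the product, the methyl group and the trifluoromethyl group each stand on a double bond.

As drawn, C6-C8 forms and C5-C1 breaks. C3-C5 rises to a double bond, and C1-C4 rises to a double bond. C6-C3 drops to a single bond, and C4-C8 drops to a single bond. The step drawn here, read from left to right, is a Cope rearrangement.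

The forecaster reasoned that the methyl group on C5 would weaken the breaking bond slightly. The forecaster argued that the trifluoromethyl group on C4 would favour a more dissociative transition state. The forecaster expected both groups to shave a little off the barrier of an unactivated shift through a chair. From the structures one would expect a transition state roughly midway, reached in a single concerted stage. The forecaster guessed that C5-C1 would break slightly earlier than C6-C8 would form.

To follow the path, two conventions are needed. What follows is electronic energy at B3LYP-D3(BJ)/def2-SVP in the gas phase, with each barrier counted from the minimum at the reactant end of the path, wherever nothing else is named. Further, by bond order is meant the Wiberg bond order in the IAO basis. The bonds to look at on the climb are C6-C8 and C5-C1: the point at 25% of the stretch of the path in which the bonds change has an electronic energy at B3LYP-D3(BJ)/def2-SVP in the gas phase of 19.3 kcal/mol above the minimum at the reactant end of the path, with 2.30 Å for C6-C8 (bond order 0.18), 1.74 Å for C5-C1 (0.82). At the transition state the reacting atoms form a ring of six atoms, lying roughly as in the chair form of cyclohexane.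

Where does the transition state lie? The transition state is reached at 50% of the stretch of the path in which the bonds change. The blind forecast that the transition state would be central holds: the two forming and breaking bonds have made 49% of their change in bond order at the transition state, on average: by that measure (under 40% early, over 60% late) it is central; where it lies on the way, in per cent of the stretch, is another measure.

How high is that saddle point? The calculation gives a 34.6 kcal/mol barrier in electronic energy above the minimum at the reactant end of the path at ωB97M-V/def2-TZVP//B3LYP-D3(BJ)/def2-SVP in the gas phase. Beside it stands a 28.8 kcal/mol barrier in electronic energy above the minimum at the reactant end of the path at B3LYP-D3(BJ)/def2-SVP in the gas phase. The blind forecast of 31.0 kcal/mol for the barrier in electronic energy above the minimum at the reactant end of the path at B3LYP-D3(BJ)/def2-SVP in the gas phase proved 2.2 kcal/mol too high.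

Do the bonds change together or one after the other? C6-C8 reaches half of its change at 50% of the stretch of the path in which the bonds change, and C5-C1 reaches half of its change at 51% of that stretch. The blind forecast that C5-C1 would change before C6-C8 along the path stays open: the calculation does not settle it. Next, the course of the path: the forecast that the path would run in one stage holds: the path has a single stage.

Beyond the saddle point, C6-C8 and C5-C1 are again the bonds to look at: the point at 75% of the stretch of the path in which the bonds change has an electronic energy at B3LYP-D3(BJ)/def2-SVP in the gas phase of 18.9 kcal/mol above the minimum at the reactant end of the path, with 1.76 Å for C6-C8 (bond order 0.82), 2.27 Å for C5-C1 (0.19). From the point at 75% of that stretch the energy has 21.1 kcal/mol yet to fall to the minimum at the product end of the path. The step closes with a -2.2 kcal/mol reaction energy in electronic energy between the minima at the two ends of the path at B3LYP-D3(BJ)/def2-SVP in the gas phase.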